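At the transition state of this step, which is further on: the bond being lost or the bond being made? The structures come first: `CC(C)[C:1](=[O:2])[C@:6](O)([O-:5])[CH:7]1CCC1>>CC(C)[C@@:1]([O-:2])([C:6](O)=[O:5])[CH:7]1CCC1`. As drawn, from left to right, this step is a 1,2-shift of a carbon group in the hydroxide adduct of an aliphatic 1,2-diketone, the migration step of the benzilic acid rearrangement.

On the left, C6 carries a hydroxyl group, the negatively charged O5 and C7, and it is joined to C1, a carbonyl carbon that bears O2 and an isopropyl group. The group that changes place is a ring of four carbons. C7 is the ring carbon attached to C6. On the right, that ring sits on C1. C7-C1 forms and C6-C7 breaks. O5-C6 rises to a double bond, C1-O2 drops to a single bond, and the formal negative charge passes from O5 to O2.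

Does C1 take hold of C7 while C6 still grips it? Start with the distances. The calculation starts from a C6-C7 distance of 1.55 Å at the reactant end of the path. The transition state has a single imaginary frequency of 284i cm-1 and C7-C1 at 2.21 Å and C6-C7 at 2.13 Å at the transition state.

Distances give no measure of progress, and for that the bond orders are needed. Here, bond orders are Wiberg bond orders in the IAO basis and charges are IAO charges, at B3LYP-D3(BJ)/ma-def2-SVP (with p functions on hydrogen). The transition state carries C7-C1 with a bond order of 0.30 at the transition state and C6-C7 with a bond order of 0.34. C7-C1 has made 32% of its change in bond order, and C6-C7 has made 64% of its change in bond order. Which bond is further on, then? C6-C7 is further along than C7-C1 at the transition state. As for the sequence, along the path C7-C1 lags behind C6-C7. This is a central transition state, and the path runs in one stage.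

What charge does the migrating carbon carry on the way? C7 has -0.13 e on C7 at the reactant end of the path and -0.20 e on C7 at the transition state. The receiving carbon, C1, has 0.36 e on C1 at the reactant end of the path and 0.28 e on C1 at the transition state.

How high is the climb? Unless something else is named, an energy here is an electronic energy at ωB97M-V/def2-TZVP on geometries from B3LYP-D3(BJ)/ma-def2-SVP (with p functions on hydrogen) in a conductor-like polarizable continuum model of water and a barrier is counted from the minimum at the reactant end of the path; the geometries were optimised in that medium too. The calculation gives a barrier of 21.8 kcal/mol at ωB97M-V/def2-TZVP//B3LYP-D3(BJ)/ma-def2-SVP (with p functions on hydrogen) in a conductor-like polarizable continuum model of water, in electronic energy, above the minimum at the reactant end of the path. And where does the step end? It closes with a -6.0 kcal/mol reaction energy at ωB97M-V/def2-TZVP//B3LYP-D3(BJ)/ma-def2-SVP (with p functions on hydrogen) in a conductor-like polarizable continuum model of water, in electronic energy, between the minima at the two ends of the path.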